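`CC(=O)[N-:8][N+:5](C)=[CH2:9].CNC(=O)[CH:7]=[CH2:1]`

The forecaster thought of a cycloaddition the moment it saw the two structures. It reasoned that C9 and N8 would add across the carbon-carbon double bond of the other molecule.

What do the structures themselves contain? Partner A is `[CH2:9]=[N+:5](C)[N-:8]C(C)=O`, which bears N5, N8 and C9, and partner B is `[CH2:1]=[CH:7]C(=O)NC`, which bears C1 and C7. In partner A, N5 carries a methyl group and a positive formal charge. It is doubly bonded to the methylene carbon C9 and singly bonded to N8, which carries an acetyl group and a negative formal charge. In partner B, the methylene end C1 is doubly bonded to C7, and C7 carries the methylamide group. The new bonds are C9-C1 and N8-C7, while C9-N5 and C1-C7 each drop to a single bond. The product as drawn holds a five-membered ring with two adjacent nitrogens.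

Which contact should be the tighter one? The forecaster reasoned that the acetyl group would spread out the negative charge of N8 and make it a less eager nucleophile. It expected the unsubstituted alkene carbon C1 to be the more electrophilic end of partner B. The forecaster concluded that the main orbital interaction would run between C9 and C1. It expected C9-C1 to be the shorter contact at the saddle point and N8-C7 to be still long there.

What should the climb cost? The forecaster argued that the acetyl group would stabilize the dipole and cost it some reactivity. It also reasoned that gaining sigma bonds at the expense of pi bonds would make the reaction strongly exothermic. The forecaster inferred a figure for the barrier from these opposing considerations.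

What should the saddle point look like? The forecaster judged that the alkene would already be substantially pyramidalized there, and it concluded that the transition state would be central.

Now the structure from the calculation, whose saddle point has the shape exo, with the amide carbonyl group of partner B s-trans to the reacting C1-C7 double bond. The optimised geometry has C9-C1 at 2.22 Å at the transition state. The forecast of 2.18 Å for C9-C1 is 0.04 Å shorter than the calculated value and counts as a hit. The second contact comes out as N8-C7 at 2.36 Å. The forecast of 2.50 Å for N8-C7 is 0.14 Å longer than the calculated value and counts as a hit. In the finished ring the same two bonds stand at C9-C1 at 1.53 Å at the product end of the path and N8-C7 at 1.46 Å.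

The next question concerns the bonding at the saddle point. The bond orders are of Wiberg's kind, in the IAO basis and the charges are IAO charges, at B3LYP-D3(BJ)/def2-SVP. The two forming bonds stand at a C9-C1 bond order of 0.35 at the transition state and an N8-C7 bond order of 0.23. Beside them stand a C9-N5 bond order of 1.40 and a C1-C7 bond order of 1.57. C9-C1 has covered 35% of the way to its product bond order, and N8-C7 has covered 24% of the way to its product bond order. On average the two forming bonds stand at 29% of their change in bond order. The blind forecast that the transition state would be central does not hold: this is an early transition state.

How much charge has passed between the molecules at that point? Partner A has given up 0.04 e of charge at the transition state, and partner B has taken up 0.04 e of charge at the transition state.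

Then the energies. What follows is electronic energy with zero-point energy at ωB97M-V/def2-TZVP on geometries from B3LYP-D3(BJ)/def2-SVP in the gas phase wherever nothing else is named, with each barrier counted from the complex of the two partners. How many stages lie between the complex and the ring? The path has a single stage. Between its two ends the calculation places a reaction energy of -38.9 kcal/mol in electronic energy with zero-point energy between the minima at the two ends of the path at ωB97M-V/def2-TZVP//B3LYP-D3(BJ)/def2-SVP in the gas phase.

What does the saddle point cost the two partners? Each partner pays a price in distortion, and the contact between them pays something back. The electronic distortion energy of partner B at B3LYP-D3(BJ)/def2-SVP in the gas phase, 8.3 kcal/mol, is smaller than that of partner A, 14.1 kcal/mol. Against that stands an electronic interaction energy of -19.7 kcal/mol between the two distorted partners at the transition state at B3LYP-D3(BJ)/def2-SVP in the gas phase.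

What does a continuum around the molecules do to the barrier? Going from the gas phase to a conductor-like polarizable continuum model of acetonitrile at B3LYP-D3(BJ)/def2-SVP, in electronic energy, raises the barrier, counted from the separated molecules, by 3.1 kcal/mol. With the second continuum model, going from the gas phase to the SMD (solvation model based on density) continuum model of acetonitrile at B3LYP-D3(BJ)/def2-SVP, in electronic energy, raises the barrier, counted from the separated molecules, by 2.1 kcal/mol.

Last comes the height of the saddle point above the complex of the two partners, the figure the forecast spoke of. Keeping the structures of the saddle point and of the minima on both sides as B3LYP-D3(BJ)/def2-SVP gave them, the barrier in electronic energy with zero-point energy above the complex of the two partners in the gas phase is 10.9 kcal/mol at B3LYP-D3(BJ)/def2-SVP, 12.8 kcal/mol at B3LYP-D3(BJ)/def2-TZVP, 13.9 kcal/mol at M06-2X/def2-TZVP, 13.1 kcal/mol at ωB97X-D/def2-SVP and 13.8 kcal/mol at ωB97M-V/def2-TZVP. The blind forecast of 17.0 kcal/mol for the barrier in electronic energy with zero-point energy above the complex of the two partners at ωB97M-V/def2-TZVP//B3LYP-D3(BJ)/def2-SVP in the gas phase lies 3.2 kcal/mol over the calculated value.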